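A: Start with the reactant as drawn, `[N:4]#[C:3][O:7][CH2:6]/[CH:5]=[CH:2]\c1ccccc1`. C2 carries the phenyl ring and is doubly bonded to C5. C6 is a methylene group next to C5, and it holds O7, which carries the cyano group, C3 and N4.

B: And the product, `C=C[C@@H](N=C=O)c1ccccc1`?

A: There C2 carries the phenyl ring, the isocyanate group through N4, and a vinyl group made of C5 and C6. So N4-C2 forms and O7-C6 breaks.

B: What happens to the other bonds?

A: C3-O7 rises to a double bond, and so does C6-C5. C5-C2 drops to a single bond, and N4-C3 drops from a triple to a double bond. At the transition state, N4, C3, O7, C6, C5 and C2 form a ring of six atoms.

B: How high is that saddle point, and does it stay one number whichever kind of energy I quote?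

A: First the convention: barriers are counted from the reactant at its lowest located minimum; unless something else is named they are given in electronic energy, in the gas phase, at ωB97M-V/def2-TZVP//B3LYP-D3(BJ)/def2-SVP. For this rearrangement the calculation gives a 19.2 kcal/mol barrier in electronic energy above the reactant at its lowest located minimum at ωB97M-V/def2-TZVP//B3LYP-D3(BJ)/def2-SVP in the gas phase.

B: What happens with zero-point energy included?

A: With it, the step has a 17.8 kcal/mol barrier in electronic energy with zero-point energy above the reactant at its lowest located minimum at ωB97M-V/def2-TZVP//B3LYP-D3(BJ)/def2-SVP in the gas phase.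

B: What is the next kind of energy, and what does it stand for here?

A: The enthalpy of activation is the enthalpy of the saddle point minus the enthalpy of the reactant. For this step, the computed value is a 17.5 kcal/mol barrier in enthalpy above the reactant at its lowest located minimum at ωB97M-V/def2-TZVP//B3LYP-D3(BJ)/def2-SVP in the gas phase.

B: And free energy, with every mode treated as harmonic?

A: Then the step has an 18.6 kcal/mol barrier in free energy (harmonic, 1 atm) above the reactant at its lowest located minimum at ωB97M-V/def2-TZVP//B3LYP-D3(BJ)/def2-SVP in the gas phase. As for the shift, going from electronic energy to free energy (harmonic, 1 atm) at B3LYP-D3(BJ)/def2-SVP in the gas phase moves the barrier, counted from the reactant at its lowest located minimum, by 0.6 kcal/mol, which counts as about the same.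

B: Where does the treatment of the low modes put it?

A: That treatment yields an 18.2 kcal/mol barrier in free energy (low modes after Grimme, 1 atm) above the reactant at its lowest located minimum at ωB97M-V/def2-TZVP//B3LYP-D3(BJ)/def2-SVP in the gas phase. At the other standard state, the same treatment yields an 18.2 kcal/mol barrier in free energy (low modes after Grimme, 1 M) above the reactant at its lowest located minimum at ωB97M-V/def2-TZVP//B3LYP-D3(BJ)/def2-SVP in the gas phase.

B: And the harmonic free energy at that standard state?

A: There the calculation arrives at an 18.6 kcal/mol barrier in free energy (harmonic, 1 M) above the reactant at its lowest located minimum at ωB97M-V/def2-TZVP//B3LYP-D3(BJ)/def2-SVP in the gas phase.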